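Bonds to make and break in `CC(C)C[C:3]([CH2:1]C(C)C)=[O+:5][O-:9]>>CC(C)C/[C:3](=[CH:1]\C(C)C)[O:5][OH:9]`: H1-O9 has to form and H1-C1 has to break.

The step drawn here, read from left to right, is a 1,4-shift of a hydrogen from the syn alkyl group of a carbonyl oxide to its end oxygen.

Note to self on the reactant, `CC(C)C[C:3]([CH2:1]C(C)C)=[O+:5][O-:9]`: it is a carbonyl oxide, with the three-atom chain C3, O5, O9 as its reacting core. C3 is double-bonded to O5, O5 carries the formal plus charge, and O9, the end oxygen, carries the formal minus charge and is bonded to O5 alone. C3 bears two isobutyl groups, identical as drawn, and the labels pick out one of them. C1 is the methylene carbon of that group: it bears H1, one further hydrogen and an isopropyl group.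

The product, `CC(C)/[CH:1]=[C:3](\CC(C)C)[O:5][OH:9]`, is an alkenyl hydroperoxide with no formal charges. C1-C3 rises to a double bond and C3-O5 drops to a single bond. C1 now bears one hydrogen and the isopropyl group, C3 bears the other isobutyl group and O5, and O9 bears the former H1.

Electronic energies in the gas phase, barriers from the reactant at its lowest located minimum; both levels on geometries from B3LYP-D3(BJ)/def2-SVP.

This step's barrier reads 16.7 kcal/mol at B3LYP-D3(BJ)/def2-SVP and 18.1 kcal/mol at B3LYP-D3(BJ)/def2-TZVP, a move by +1.4 kcal/mol.

The class's own record, 63 steps computed alike: a median move of +1.4 kcal/mol, eight of ten from +0.6 kcal/mol to +1.8 kcal/mol: this step lies inside that span.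

What carries over to a next step computed alike is the barrier at B3LYP-D3(BJ)/def2-SVP plus the class's median, with an allowance of 0.8 kcal/mol, as an estimate of the barrier at B3LYP-D3(BJ)/def2-TZVP: in eight of ten cases or more a counted step stayed within the allowance.

The bare distance between this step's two barriers is 1.4 kcal/mol; once the median is added the distance is 0.0 kcal/mol (the sum: 18.1 kcal/mol): within the allowance.

This step is one of the 63 steps counted.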